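Start with which groups sit on the reacting atoms in this reaction: `[CH3:1][OH:5].C/[N:7]=[CH:9]/c1cccc(C#N)c1>>[CH2:1]=[O:5].C[NH:7][CH2:9]c1cccc(C#N)c1`. The step drawn here, read from left to right, is an uncatalysed transfer of two hydrogens from an alcohol to an imine. What is the alcohol here? It is methanol, `[CH3:1][OH:5]`. Its carbon, C1, bears three hydrogens, one of them named H1, and a single bond to O5, and O5 bears H5. And the imine, `C/[N:7]=[CH:9]/c1cccc(C#N)c1`? Its double bond joins N7 and C9. N7 bears a methyl group. C9 bears one hydrogen and an aromatic ring. That ring has six carbons, and it carries a cyano group in the meta position to the carbon that joins it to the imine.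

Now, which bonds change? Take the alcohol's side. H1-C1 breaks, and O5-H5 breaks. Then the imine's side: H1-C9 forms, and H5-N7 forms. Look at the pairing this gives you: the hydrogen taken from carbon ends on carbon, and the hydrogen taken from oxygen ends on nitrogen. Does any bond between two heavy atoms form or break? None does: C1 stays bound to O5, and C9 stays bound to N7. Those two bonds change their order instead. C1-O5 rises to a double bond, and C9-N7 drops to a single bond. What do you have on the right? One product is formaldehyde, `[CH2:1]=[O:5]`. The other is the amine `C[NH:7][CH2:9]c1cccc(C#N)c1`, where C9 now bears two hydrogens and N7 bears the former H5 beside its methyl group. The cyano group stands on the ring as drawn on both sides.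

The geometries come from B3LYP-D3(BJ)/def2-SVP; the barriers, electronic energies in the gas phase, count from the separated molecules. 21.5 kcal/mol at B3LYP-D3(BJ)/def2-SVP, 31.8 kcal/mol at ωB97M-V/def2-TZVP: this step's barrier moves by +10.3 kcal/mol between the two. Of its class 76 steps are computed alike: for them that move has a median of +10.8 kcal/mol, and eight of ten lie between +10.2 kcal/mol and +12.0 kcal/mol: this step lies inside that span. For a next step of this class computed alike: add the class's median to the barrier at B3LYP-D3(BJ)/def2-SVP and allow for 1.2 kcal/mol: in eight of ten or more of these steps the sum lay that near the barrier at ωB97M-V/def2-TZVP. For this step too the sum came within the allowance: 32.3 kcal/mol, 0.5 kcal/mol from its barrier at ωB97M-V/def2-TZVP; without the median added the miss is 10.3 kcal/mol; this step is one of the 76 steps counted.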